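What could the forecaster see, and what not? It saw the open chain `CN(C)C(=O)[C:6](/[CH:3]=[CH:5]\[CH:4]=[CH2:7])=[CH2:1]`, the ring `CN(C)C(=O)[C:6]1=[CH:3][CH:5]=[CH:4][CH2:7][CH2:1]1`, and the list of bonds that change. It saw no energy, no distance and no bond order from any calculation.

The drawn structures settle the bookkeeping. The chain runs C7, C4, C5, C3, C6, C1, and its two ends are methylene carbons. C7-C1 forms, so a six-membered ring closes. C7-C4, C5-C3 and C6-C1 are drawn double in the open chain and single in the ring, while C4-C5 and C3-C6 go the opposite way. The dimethylamide group stands on C6, inside the chain, and neither C7 nor C1 carries it.

From this the forecaster reasoned that six electrons move round a cycle with no intermediate. It expected the barrier to come from coiling the chain until its ends meet, and it thought that the cost of leaving the extended conformer would be part of the count. The forecaster judged that a group at an internal position should shift such a closure only slightly, so it expected a barrier close to that of the unsubstituted parent. The new bond should still be long at the saddle point, the forecaster argued. The forecaster pictured that length as roughly midway between the open separation and the final single bond, and it assumed that the pi system would be about equally reorganised. On that reasoning it guessed a central transition state.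

What has to be known first is whether one saddle point links the two structures. The optimised saddle point has a single imaginary frequency of 529i cm-1, and along the path the bonds change in one stage.

How long is the new bond there? The geometry shows C7-C1 at 2.27 Å at the transition state, against C7-C1 at 1.53 Å at the product end of the path. On this distance, the blind forecast of 2.20 Å for C7-C1 at the transition state came out 0.07 Å too short, which counts as a hit.

How high is the climb? A convention is needed before any energy: what follows is electronic energy with zero-point energy at B3LYP-D3(BJ)/def2-TZVP on geometries from B3LYP-D3(BJ)/def2-SVP in the gas phase wherever nothing else is named, with each barrier counted from the reactant at its lowest located minimum. The choice of functional and basis set comes next: with the saddle point and the minima on both sides kept as optimised at B3LYP-D3(BJ)/def2-SVP, the barrier in electronic energy with zero-point energy above the reactant at its lowest located minimum in the gas phase comes to 24.6 kcal/mol at B3LYP-D3(BJ)/def2-SVP, 24.6 kcal/mol at B3LYP/6-31G(d), 23.0 kcal/mol at PBE0-D3(BJ)/def2-SVP, 27.2 kcal/mol at ωB97X-D/def2-TZVP and 25.4 kcal/mol at B3LYP-D3(BJ)/def2-TZVP. The blind forecast of 29.0 kcal/mol for the barrier in electronic energy with zero-point energy above the reactant at its lowest located minimum at B3LYP-D3(BJ)/def2-TZVP//B3LYP-D3(BJ)/def2-SVP in the gas phase came out 3.6 kcal/mol too high.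

Where does the path end in energy? The closure comes with a reaction energy of -14.2 kcal/mol in electronic energy with zero-point energy between the separate, relaxed molecules of the two sides at B3LYP-D3(BJ)/def2-TZVP//B3LYP-D3(BJ)/def2-SVP in the gas phase.

How far have the bonds come at the top? A definition comes in here: charges are IAO charges and bond orders are Wiberg bond orders in the IAO basis, at B3LYP-D3(BJ)/def2-SVP. The closing bond carries a bond order of 0.42 for C7-C1 at the transition state, and C7-C1 has covered 40% of the way to its product bond order. Among the bonds drawn double in the open chain, the calculation finds a bond order of 1.49 for C7-C4, a bond order of 1.44 for C5-C3 and a bond order of 1.44 for C6-C1. The two drawn single there show a bond order of 1.42 for C4-C5 and a bond order of 1.38 for C3-C6. As to the place of the saddle point on the path, the blind forecast that the transition state would be central does not hold: the saddle point is early.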